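Look at both sides of this step, with the labels on: `[Cl:6][C:4][Cl:8].CC(C)(C)[C:3]#[CH:9]>>CC(C)(C)[C:3]1=[CH:9][C@@:4]1([Cl:6])[Cl:8]`. The step drawn here, read from left to right, is an addition of a singlet carbene to an alkyne (a cyclopropene forms). What sits at the reacting atoms? On the left, C4 carries two chlorine atoms, Cl6 and Cl8, and nothing else: you are looking at dichlorocarbene, a neutral carbon with two bonds. Its partner is a terminal alkyne. At one end of the triple bond, C3 bears a tert-butyl group; at the other end, C9 bears a hydrogen. And on the right? One molecule stands there, a cyclopropene, whose ring has three carbon atoms. Which bonds are new? You can read off two of them, between the carbene carbon and each alkyne carbon: C4-C9 forms, and C4-C3 forms. C4, with two bonds on the left, has four on the right. What is gone? No atom leaves, and the drawing shows no bond broken. The C9-C3 bond, triple on the left, is double on the right. Energies, geometries and harmonic frequencies alike come from B3LYP-D3(BJ)/def2-SVP, gas phase; in this class two molecules become one; for both reaction energies the reactant side's energy is taken off the product side's: a difference between the separate, relaxed molecules of the two sides. In electronic energy the reaction energy is -74.3 kcal/mol, with zero-point energy -70.7 kcal/mol: this step's correction comes to +3.6 kcal/mol. Every vibration keeps some energy even at absolute zero, its zero-point energy; two molecules end as one, so free motion has turned into further vibrations, and the product side holds more zero-point energy. Over 22,029 computed steps of every class in which two molecules become one (up to 28 non-hydrogen atoms), +4.5 kcal/mol is the median correction, and from +3.4 kcal/mol to +5.6 kcal/mol lie four in five; without a class to go by, the estimate is the electronic reaction energy plus 4.5 kcal/mol, give or take 1.1 kcal/mol. That margin comes from the classes counted, most of them cycloadditions, and holds less often outside them. The 239 steps counted for this class have their median correction at +3.7 kcal/mol, and four in five of the corrections lie between +3.4 kcal/mol and +3.9 kcal/mol; the step told here stands inside that range. The finer rule puts the reaction energy with zero-point energy of a further step of the class at its electronic reaction energy plus 3.7 kcal/mol, margin 0.3 kcal/mol, as far as that range reaches from the median; what the margin covers is the correction's spread, not the error of a reaction energy. The coarser rule, worked on this step, gives -69.8 kcal/mol where the calculation has -70.7 kcal/mol: 0.9 kcal/mol apart, inside the coarser rule's margin of 1.1 kcal/mol. By the class's median, -74.3 kcal/mol plus 3.7 kcal/mol, the estimate for this step is -70.6 kcal/mol: a gap of 0.1 kcal/mol to the computed -70.7 kcal/mol, inside the class's margin of 0.3 kcal/mol; on this step the class's rule is the closer of the two. B3LYP-D3(BJ)/def2-SVP puts this step's electronic reaction energy too low: on the same geometries ωB97M-V/def2-TZVP gives -68.4 kcal/mol.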